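`CC(C)(C)O[C:5](=[CH2:1])[CH-:8][N+:6](C)=[CH2:3]>>CC(C)(C)O[C:5]1=[CH:8][N:6](C)[CH2:3][CH2:1]1`

`CC(=O)O[C:5](=[CH2:1])[CH-:8][N+:6](C)=[CH2:3]>>CC(=O)O[C:5]1=[CH:8][N:6](C)[CH2:3][CH2:1]1`

One class holds both reactions shown: taken from left to right as drawn, either one is a 1,5-electrocyclisation of a C-vinyl azomethine ylide.

The two reactions differ in one group: the tert-butoxy member carries a tert-butoxy group where the acetoxy member carries an acetoxy group. On the left-hand side of each stands an open chain with a formal negative charge on C8 and a formal positive charge on N6. Along that chain, C1 is double-bonded to C5, C5 is joined to C8, C8 is joined to N6, and N6 is double-bonded to the methylene carbon C3. On the right-hand side of each stands a neutral molecule with a five-membered ring. That ring consists of C1, C5, C8, N6 and C3. The bond changes are the same in both members. The one new bond is C3-C1, which closes the ring. No link between two atoms is gone from the right-hand side: C5-C1 drops to a single bond, N6-C3 drops to a single bond, and C8-C5 rises to a double bond. The changed group is bound through an oxygen atom to C5 on both sides of each reaction. It therefore sits on an atom whose bonds change, and next to C1, one end of the new bond.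

The reaction energies compared come from the single level B3LYP-D3(BJ)/def2-SVP, for the gas phase; right-hand side less left-hand side, taken between the reactant and the product, each at its lowest located minimum: that is either member's reaction energy; lower means more negative or less positive, and a lower member is named only where the two differ by more than 1.0 kcal/mol; structures are not part of the comparison: reactants and products are those of B3LYP-D3(BJ)/def2-SVP, and so are the harmonic frequencies; each free energy is that of ideal gases at 1 atm and 298.15 K.

In electronic energy the tert-butoxy member shows a reaction energy of -35.6 kcal/mol, the acetoxy member one of -37.2 kcal/mol; the difference comes to 1.6 kcal/mol, and the lower value belongs to the acetoxy member.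

The tert-butoxy member has a reaction energy of -32.8 kcal/mol in free energy, the acetoxy member one of -34.5 kcal/mol; the difference comes to 1.7 kcal/mol, and the lower value belongs to the acetoxy member.

Subtracting the tert-butoxy member's reaction energy from the acetoxy member's gives the energy of a formal exchange: the acetoxy member's reaction forwards, the tert-butoxy member's backwards.

The shifts from electronic energy to free energy are +2.8 kcal/mol (the tert-butoxy member) and +2.7 kcal/mol (the acetoxy member); the difference reads -1.6 kcal/mol in electronic energy and -1.7 kcal/mol in free energy and so changes by 0.1 kcal/mol.

The count for this class covers 122 pairs built from 78 reactions: a reaction energy shifts by 2.7 kcal/mol in the median, a difference by 0.3 kcal/mol (sizes only); eight in ten differences change by 0.9 kcal/mol at most; ranking is possible in electronic energy for 107 pairs: in free energy the ranking comes out the same in 100, opposite in none, too close to call in 7; this pair is part of that count.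

If the pair is a new one of this class, carry the difference in electronic energy over unchanged; eight times out of ten the difference in free energy lies within 0.9 kcal/mol of that; the lower member stays the lower in 100 of 107 pairs that can be ranked; single reaction energies are shifted at least twice as much, 2.7 kcal/mol against 0.3 kcal/mol in the median; whether the harmonic treatment is right in itself, these counts do not say.

Carried over unchanged, this pair's difference would be off by 0.1 kcal/mol, within the 0.9 kcal/mol allowed; the acetoxy member stays the lower member, in electronic energy and in free energy.

How often such an estimate holds was counted on some computed cases of the class; for further cases it may hold less often.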